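In `Fc1cccc([N:5]=[N+:9]=[N-:6])c1.O=C[CH:4]=[CH2:7]>>O=C[C@H:4]1[N:6]=[N:9][N:5](c2cccc(F)c2)[CH2:7]1`, a fluorophenyl ring sits on N5, the azide nitrogen that ends up bonded to C7, with the fluorine meta to the azide group. N6 stands at the other end of the azide and carries no substituent, and N9 lies between N5 and N6. In the alkene, the aldehyde group sits on C4, and C7 is a methylene end. Two bonds form, N5-C7 and N6-C4. They close a ring of five atoms in the product, made up of N5, N9, N6, C4 and C7, with the aryl group on N5 and the aldehyde group on C4. C7-C4 drops to a single bond, and N5-N9 drops to a single bond.

As drawn, from left to right, this step is a 1,3-dipolar cycloaddition of an azide to an alkene.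

The saddle point and the minima on both sides were optimised at B3LYP-D3(BJ)/def2-SVP. At the saddle point the reacting atoms form a ring of five atoms, and the shape is s-cis: the oxygen of the non-reacting carbonyl group on C4 lies on the same side of its bond to C4 as the double bond C7-C4. Every other level is a single point on those structures. How high is the saddle point above the two starting molecules, what does each further level give for it, and how far apart do the levels stand?

The level is B3LYP-D3(BJ)/def2-SVP in the gas phase, the energies are given in electronic energy and a barrier is counted from the separated molecules, unless something else is named. For this step the calculation gives a barrier that comes to 10.8 kcal/mol above the separated molecules, in electronic energy at B3LYP-D3(BJ)/def2-SVP in the gas phase. A single point on these structures yields a barrier that comes to 14.5 kcal/mol above the separated molecules, in electronic energy at ωB97X-D/def2-SVP//B3LYP-D3(BJ)/def2-SVP in the gas phase. The second single point yields a barrier that comes to 16.4 kcal/mol above the separated molecules, in electronic energy at ωB97X-D/6-311+G(d,p)//B3LYP-D3(BJ)/def2-SVP in the gas phase.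

The two sides of the reaction have numbers of their own. The minima give a -25.7 kcal/mol reaction energy between the separate, relaxed molecules of the two sides, in electronic energy at B3LYP-D3(BJ)/def2-SVP in the gas phase. The first single point returns a -32.8 kcal/mol reaction energy between the separate, relaxed molecules of the two sides, in electronic energy at ωB97X-D/def2-SVP//B3LYP-D3(BJ)/def2-SVP in the gas phase. The second returns a -28.6 kcal/mol reaction energy between the separate, relaxed molecules of the two sides, in electronic energy at ωB97X-D/6-311+G(d,p)//B3LYP-D3(BJ)/def2-SVP in the gas phase.

How far does each single-point barrier stand from the barrier at the level of the geometry? From B3LYP-D3(BJ)/def2-SVP to ωB97X-D/def2-SVP//B3LYP-D3(BJ)/def2-SVP the barrier, counted from the separated molecules, rises by 3.7 kcal/mol; both barriers are in electronic energy in the gas phase. Next, from B3LYP-D3(BJ)/def2-SVP to ωB97X-D/6-311+G(d,p)//B3LYP-D3(BJ)/def2-SVP the barrier, counted from the separated molecules, rises by 5.6 kcal/mol; both barriers are in electronic energy in the gas phase.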